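`FC(F)(F)[C:8]#[N+:1][O-:4].CC(=O)/[CH:6]=[CH:9]/C(F)(F)F`

The bonds to make are C8-C9 and O4-C6, and the drawing holds both: `FC(F)(F)[C:8]#[N+:1][O-:4].CC(=O)/[CH:6]=[CH:9]/C(F)(F)F>>CC(=O)[C@@H:6]1[O:4][N:1]=[C:8](C(F)(F)F)[C@H:9]1C(F)(F)F`. The step drawn here, read from left to right, is a 1,3-dipolar cycloaddition of a nitrile oxide to an alkene.

On the left stands the nitrile oxide `[O-:4][N+:1]#[C:8]C(F)(F)F`, a three-atom chain of C8, N1 and O4. C8 carries a trifluoromethyl group and is triple-bonded to N1, which in turn is singly bonded to O4. N1 bears the formal positive charge and O4 the formal negative one. Its partner is `CC(=O)/[CH:6]=[CH:9]/C(F)(F)F`, a ketone whose alkene carbons are C6 and C9. C6 carries the acetyl group and one hydrogen, while C9 carries a trifluoromethyl group and one hydrogen, and these two groups are drawn trans across the double bond.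

On the right stands a single molecule, `CC(=O)[C@@H:6]1[O:4][N:1]=[C:8](C(F)(F)F)[C@H:9]1C(F)(F)F`, built on a five-membered ring that runs O4, N1, C8, C9, C6 and back to O4. The drawing has no pair of atoms parted on the product side. C9-C6 drops to a single bond. C8-N1, triple in the nitrile oxide, is double in the ring. The product is drawn with no formal charges. C8 is now bonded to N1, to C9 and to its trifluoromethyl group. C6 now joins O4, C9, the acetyl group and its hydrogen, and C9 joins C8, C6, its trifluoromethyl group and its hydrogen. C6 and C9 are stereocentres, each drawn with a defined configuration.

The comparison is of electronic energies in the gas phase; the two levels differ in how the energy is computed, not in the structures: the geometries are those of B3LYP-D3(BJ)/def2-SVP; a reaction energy is the difference between the separate, relaxed molecules of the two sides. From B3LYP/def2-SVP to B3LYP-D3(BJ)/def2-SVP this step's reaction energy goes from -40.9 kcal/mol to -48.3 kcal/mol, a shift of -7.4 kcal/mol. Over 1,539 counted steps of this class, the median shift is -7.3 kcal/mol, with eight of ten between -8.8 kcal/mol and -5.9 kcal/mol; among those counted, this step lies inside that span. As to a further step of the class, the estimate of the reaction energy at B3LYP-D3(BJ)/def2-SVP is the value at B3LYP/def2-SVP less 7.3 kcal/mol; 1.5 kcal/mol is the margin, that span's farthest reach from its median; it is the shift's spread that the margin measures: how near either level comes to the true value is another matter. This step by the rule: -40.9 kcal/mol less 7.3 kcal/mol comes to -48.2 kcal/mol; at B3LYP-D3(BJ)/def2-SVP the calculation gives -48.3 kcal/mol, 0.1 kcal/mol away, inside the margin.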